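How do these two molecules join, and which bonds change on the way?

Good question. Let us begin with what the drawing itself tells us: `CC[N-:4]/[N+:1](C)=[N:5]/C.C[CH:2]=[CH2:7]>>CC[N:4]1[N:1](C)[N:5](C)[C@@H:2](C)[CH2:7]1`. In the nitrogen chain, N1 stands in the middle, bonded to both N4 and N5. N4 carries an ethyl group and the formal negative charge. N1 carries a methyl group and the formal positive charge. N5 carries a methyl group of its own and is drawn with a double bond to N1. On the alkene, C2 carries a methyl group, and C7 is a methylene end.

As drawn, from left to right, this step is a 1,3-dipolar cycloaddition of an azimine to an alkene.

The product as drawn holds a five-membered ring of three nitrogens and two carbons, and it carries no formal charges. Its ring runs from N4 through N1 and N5 to C2 and C7, and back to N4. Two bonds form in this step: N5-C2 and N4-C7. So the methyl-bearing carbon C2 ends up on N5, and the methylene carbon C7 ends up on N4. N5-N1 drops to a single bond, and C2-C7 drops to a single bond as well.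

For the path itself we need two conventions. The level is B3LYP-D3(BJ)/def2-SVP in the gas phase, the energies are given in electronic energy and a barrier is counted from the complex of the two partners, unless something else is named. Bond orders are Wiberg bond orders in the IAO basis.

Keep your eye on two pairs of atoms, N5 with C2 and N4 with C7. At 3% of the stretch of the path in which the bonds change, the electronic energy at B3LYP-D3(BJ)/def2-SVP in the gas phase is 7.2 kcal/mol above the complex of the two partners, with N5-C2 at 2.64 Å (bond order 0.06), N4-C7 at 2.67 Å (0.06).

Where does the transition state lie on this path? The transition state comes at 50% of the stretch of the path in which the bonds change. The calculation has it as an exo structure, with the reacting atoms in a ring of five.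

How high does it stand? The calculation gives a barrier that comes to 18.7 kcal/mol in electronic energy above the complex of the two partners at B3LYP-D3(BJ)/def2-SVP in the gas phase. Next to it stands a barrier that comes to 21.6 kcal/mol in electronic energy above the complex of the two partners at ωB97M-V/def2-TZVP//B3LYP-D3(BJ)/def2-SVP in the gas phase.

How far have N5-C2 and N4-C7 come at that point? Early or late is judged here by the bond orders: on average the two forming bonds have come 40% of their way at the transition state (early under 40%, late over 60%), which makes it central; the place on the way, in per cent of the stretch, is a second measure.

Do N5-C2 and N4-C7 change together or one after the other? Along the path N4-C7 and N5-C2 change together. The path runs in one stage.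

Now return to N5 and C2, and to N4 and C7. At 77% of the stretch of the path in which the bonds change, the electronic energy at B3LYP-D3(BJ)/def2-SVP in the gas phase is 7.2 kcal/mol above the complex of the two partners, with N5-C2 at 1.83 Å (bond order 0.74), N4-C7 at 1.83 Å (0.76).

The path goes on beyond the point at 77% of that stretch: the energy there is still 32.5 kcal/mol above the minimum at the product end of the path. The whole step comes with a reaction energy of -25.3 kcal/mol in electronic energy between the minima at the two ends of the path at B3LYP-D3(BJ)/def2-SVP in the gas phase.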